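`C#[C:12][CH:4](C[C:15](O)=[O:9])[NH2:13]>>[H]/[N:13]=[CH:4]/C[C:15](O)([OH:9])[C:12]#C` is the first reaction, and its changes can be read off the labels. C15-C12 forms and O9-H13 forms. C4-C12 breaks and N13-H13 breaks. Two bonds form, then, and two break.

`C[CH:11]=[O:14].[H]/N=[CH:8]/[CH3:7]>>C[CH2:11][OH:14].N=[C:8]=[CH2:7]` is the second reaction. C11-H8 forms and O14-H7 forms. H8-C8 breaks and C7-H7 breaks. Again two bonds form and two break, and here every one of the four is a bond to hydrogen.

The starting molecule of the first reaction, `C#[C:12][CH:4](C[C:15](O)=[O:9])[NH2:13]`, is a chain of five carbon atoms. At one end stands a terminal alkyne, whose inner carbon is C12. C12 is bonded to C4, a carbon that also bears one hydrogen and the amino group of N13; H13 is one of the two hydrogens on N13. A methylene group links C4 to C15, the carbon of the carboxylic acid group, and O9 is its doubly bonded oxygen.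

What moves in this chain is the ethynyl group and one hydrogen. The ethynyl group leaves C4 and arrives at C15, across the methylene group. H13 leaves N13 and arrives at O9. C4-N13 rises to a double bond, and C15-O9 drops to a single bond.

The product `[H]/[N:13]=[CH:4]/C[C:15](O)([OH:9])[C:12]#C` is again one molecule. Where the amine was there is an imine, with N13 doubly bonded to C4. Where the acid group was there is a carbon, C15, that carries two hydroxyl groups and the ethynyl group. The amine and the carbonyl group are gone; the alkyne and the methylene group are kept.

The second reaction starts from two molecules. `C[CH:11]=[O:14]` is acetaldehyde: a methyl group on the carbonyl carbon C11, which is doubly bonded to O14. `[H]/N=[CH:8]/[CH3:7]` is an imine on a skeleton of two carbon atoms: C8 is doubly bonded to nitrogen and bears H8, and its neighbour C7 is a methyl carbon with H7 among its hydrogens.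

Two hydrogens cross from the imine to the aldehyde. H8 goes from C8 to C11, and H7 goes from C7 to O14. C11-O14 drops to a single bond, and C7-C8 rises to a double bond. The aldehyde becomes ethanol, `C[CH2:11][OH:14]`, and the imine becomes `N=[C:8]=[CH2:7]`, in which C8 holds two cumulated double bonds, one to C7 and one to nitrogen. Two molecules go in and two come out.

The drawings show where the two are alike. In each, the reacting atoms form a ring of six atoms at the saddle point. In the first reaction the ring runs through C4, N13, H13, O9, C15 and C12. In the second reaction it runs through C11, H8, C8, C7, H7 and O14. Each reaction turns a carbonyl oxygen into a hydroxyl oxygen by handing it a hydrogen, and each has an imine on one side of its arrow.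

The drawings also show where they part. One reaction shifts a carbon group within a chain and ends with an imine; the other passes hydrogens alone between two molecules and starts from an imine. The hydrogen that reaches oxygen comes from nitrogen in one case and from carbon in the other. The carbonyl group belongs to an acid here and to an aldehyde there. Counted on the left of each arrow, two molecules go into the second reaction, one into the first reaction; in both a hydrogen is among the atoms whose bonds form or break.

The level is ωB97M-V/def2-TZVP on geometries from B3LYP-D3(BJ)/def2-SVP in the gas phase throughout; the first reaction's barriers are counted from the minimum at the reactant end of the path, the second's from the separated molecules. Zero-point and thermal terms come from a frequency calculation at B3LYP-D3(BJ)/def2-SVP, at 298.15 K.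

For the first reaction, in kcal/mol: 69.3 in electronic energy, 66.3 with zero-point energy, 66.2 as an enthalpy, 66.7 as a free energy (harmonic, 1 atm), 66.5 as a free energy (low modes after Grimme, 1 M). The second reaction's barrier in kcal/mol: electronic energy 57.8; with zero-point energy 55.1; enthalpy 54.2; free energy (harmonic, 1 atm) 66.8; free energy (low modes after Grimme, 1 M) 65.1.

From 1 atm to 1 M: the second reaction's free-energy barrier, in which two molecules become one saddle point, falls by 1.9 kcal/mol at 298.15 K (RT ln 24.46); the first reaction's, in which one species goes in, stays as it is. Apart from the standard state, the last step moves the first reaction's barrier by about -0.2 and the second's by about +0.3 kcal/mol: the low modes' treatment after Grimme.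

In the calculation, where aldehyde and imine are one structure at the saddle point and the acid is still one, from enthalpy to free energy (harmonic, 1 atm) the second reaction's barrier shifts by +12.6 and the first reaction's by +0.5 kcal/mol; 12.1 kcal/mol lies between the two steps, and the higher one is the second reaction's.

The acid is one molecule that is still one structure at its saddle point, in which C15-C12 forms within the chain. The first reaction: translation 0.0, rotation +0.1, vibrations +0.4 kcal/mol: together the step of +0.5 kcal/mol from enthalpy to free energy (harmonic, 1 atm).

Aldehyde and imine are two molecules that are one structure at the saddle point, joined where C11-H8 forms and O14-H7 forms. The second reaction's step from enthalpy to free energy (harmonic, 1 atm), +12.6 kcal/mol, by its parts: +10.5 from translation, +4.8 from rotation, -2.7 kcal/mol from vibrations.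

For the pair of molecules and the lone acid, translation and rotation, the motion of whole molecules, move the second reaction's barrier by +15.3 and the first reaction's by +0.1 kcal/mol: in the second reaction the vibrations give back a part of what the lost motion costs.

With aldehyde and imine on one side and the single acid on the other, the step from enthalpy to free energy is the higher for the reaction from two molecules, as in 100 of 100 pairs of this kind. Two molecules that move and turn freely become one structure at the saddle point; motions of whole molecules become vibrations, entropy is lost, and at 298.15 K that loss raises the free-energy barrier.

Within each reaction taken by itself, the step that moves the barrier most is the step from electronic energy to electronic energy with zero-point energy in the first reaction (-3.0 kcal/mol) and the step from enthalpy to free energy (harmonic, 1 atm) in the second (+12.6 kcal/mol).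

Between the computed ethynyl shift and the computed transfer of two hydrogens, the first reaction's barrier is the higher in both: by 11.5 kcal/mol in electronic energy and by 1.4 kcal/mol in free energy (low modes after Grimme, 1 M), a gap narrower by 10.1 kcal/mol.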